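`C[C:9]#[N+:3][S-:4].C[C:6](C)=[CH:5]OC(F)(F)F`

Both reactions start from the same molecule, `C[C:9]#[N+:3][S-:4]`, and both carry its C9 and S4 onto a carbon-carbon double bond with two methyl groups on C6. In both, C9-C6 forms and S4-C5 forms in the same step, while C6-C5 drops to a single bond and C9-N3 drops to a double bond. The drawn product holds a five-membered ring in each case.

One group differs: the trifluoromethoxy group in `C[C:6](C)=[CH:5]OC(F)(F)F` against the formyl group in `C[C:6](C)=[CH:5]C=O`. It stands on C5, an atom that gains a bond in the reaction. Three things have to be known about this swap. Does the barrier respond to it, and by how much? Does the geometry at the transition state differ, and at which bond? Does the end of the step differ?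

The barrier question needs a convention: energies are given in electronic energy at ωB97M-V/def2-TZVP//B3LYP-D3(BJ)/def2-SVP in the gas phase, unless something else is named, and a barrier is counted from the separated molecules. With that fixed, going from the formyl member to the trifluoromethoxy member raises the barrier in electronic energy above the separated molecules at ωB97M-V/def2-TZVP//B3LYP-D3(BJ)/def2-SVP in the gas phase by 3.9 kcal/mol, from 11.0 kcal/mol to 14.9 kcal/mol.

The gap is one number, and a transition state has two forming bonds to inspect, one at a time. The bond to question here is the one that touches the changed group's carbon directly: S4-C5. How long is it at the saddle point, and how long is its partner? The trifluoromethoxy member's optimised structure has lengths of 2.23 Å for C9-C6 and 2.74 Å for S4-C5 at the transition state of the trifluoromethoxy member. The formyl member's optimised structure has lengths of 2.19 Å for C9-C6 and 2.74 Å for S4-C5 at the transition state of the formyl member.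

Distances leave open how much of each bond's change has happened. For that the measure is bond order, and the bond orders are of Wiberg's kind, in the IAO basis, at B3LYP-D3(BJ)/def2-SVP. Held side by side, the two members are about the same in the S4-C5 distance, the share of its change in bond order that C9-C6 has made and the share of its change in bond order that S4-C5 has made, all at the transition state.

What remains is C9-C6, whose carbon C6 is the neighbour of C5. What does the calculation say of that bond? At this distance, C9-C6 at the transition state of the trifluoromethoxy member, 2.23 Å, is longer than that bond at the transition state of the formyl member, 2.19 Å.

Where on the path do the two saddle points stand? The transition state is early in both members.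

And what of the end of the step, once the ring has closed? The reaction energy in electronic energy between the separate, relaxed molecules of the two sides at ωB97M-V/def2-TZVP//B3LYP-D3(BJ)/def2-SVP in the gas phase for the trifluoromethoxy member, -49.0 kcal/mol, is lower than that for the formyl member, -46.4 kcal/mol.

And the two barriers at the level of the geometries themselves? The barrier in electronic energy above the separated molecules at B3LYP-D3(BJ)/def2-SVP in the gas phase for the formyl member, 5.8 kcal/mol, is lower than that for the trifluoromethoxy member, 9.9 kcal/mol.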